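Which bonds have to be made and broken in `COC/[C:9]([CH:6]=[CH2:8])=[CH:7]/[C:4](C)=[C:3]=O>>COC[C:9]1=[CH:6][CH2:8][C:3](=O)[C:4](C)=[CH:7]1`? C3-C8 forms, and it is the one new bond. C3 is the ketene carbon that carries the oxygen. C8 is the methylene end of the vinyl group. Nothing breaks outright. The rest is a shift of double bonds along the chain. C3-C4 drops to a single bond. C4-C7 rises to a double bond. C7-C9 drops to a single bond. C9-C6 rises to a double bond. C6-C8 drops to a single bond. The methyl group stays on C4, and the methoxymethyl group stays on C9. The ring of the product has six atoms.

The step drawn here, read from left to right, is a six-electron ring closure of a dienylketene to a cyclohexa-2,4-dienone.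

Now I have one saddle point and several ways to quote it. How high is the barrier? What happens to that number when I move from one kind of energy to the next? What happens when I keep the geometries and swap the level?

I fix the convention now: barriers are counted from the reactant at its lowest located minimum; unless something else is named they are given in electronic energy, in the gas phase, at ωB97M-V/def2-TZVP//B3LYP-D3(BJ)/def2-SVP. The calculation gives a barrier of 12.3 kcal/mol in electronic energy above the reactant at its lowest located minimum at ωB97M-V/def2-TZVP//B3LYP-D3(BJ)/def2-SVP in the gas phase. That is my anchor.

I walk through the kinds of energy one at a time. Zero-point energy goes in next, and the step shows a barrier of 11.6 kcal/mol in electronic energy with zero-point energy above the reactant at its lowest located minimum at ωB97M-V/def2-TZVP//B3LYP-D3(BJ)/def2-SVP in the gas phase. Going from electronic energy to electronic energy with zero-point energy at B3LYP-D3(BJ)/def2-SVP in the gas phase moves the barrier, counted from the reactant at its lowest located minimum, by 0.7 kcal/mol, which counts as about the same. Enthalpy is my next stop, with a barrier of 11.0 kcal/mol in enthalpy above the reactant at its lowest located minimum at ωB97M-V/def2-TZVP//B3LYP-D3(BJ)/def2-SVP in the gas phase. Going from electronic energy to enthalpy at B3LYP-D3(BJ)/def2-SVP in the gas phase lowers the barrier, counted from the reactant at its lowest located minimum, by 1.3 kcal/mol. Then I take the harmonic free energy, and the step carries a barrier of 12.6 kcal/mol in free energy (harmonic, 1 atm) above the reactant at its lowest located minimum at ωB97M-V/def2-TZVP//B3LYP-D3(BJ)/def2-SVP in the gas phase. Going from electronic energy to free energy (harmonic, 1 atm) at B3LYP-D3(BJ)/def2-SVP in the gas phase moves the barrier, counted from the reactant at its lowest located minimum, by 0.3 kcal/mol, which counts as about the same. I treat the low modes after Grimme now, and I arrive at a barrier of 12.3 kcal/mol in free energy (low modes after Grimme, 1 atm) above the reactant at its lowest located minimum at ωB97M-V/def2-TZVP//B3LYP-D3(BJ)/def2-SVP in the gas phase. Going from electronic energy to free energy (low modes after Grimme, 1 atm) at B3LYP-D3(BJ)/def2-SVP in the gas phase moves the barrier, counted from the reactant at its lowest located minimum, by 0.0 kcal/mol, which counts as about the same.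

The standard state is still open. For a dissolved species the standard state is a reference concentration, the one at which its free energy is quoted. I switch the harmonic free energy over, and I write down a barrier of 12.6 kcal/mol in free energy (harmonic, 1 M) above the reactant at its lowest located minimum at ωB97M-V/def2-TZVP//B3LYP-D3(BJ)/def2-SVP in the gas phase. I switch the Grimme treatment over too, and the step stands at a barrier of 12.3 kcal/mol in free energy (low modes after Grimme, 1 M) above the reactant at its lowest located minimum at ωB97M-V/def2-TZVP//B3LYP-D3(BJ)/def2-SVP in the gas phase.

Now I hold the geometries still and change the level. The barrier in electronic energy above the reactant at its lowest located minimum in the gas phase, always with the saddle point and the minima on both sides as optimised at B3LYP-D3(BJ)/def2-SVP, comes to 9.8 kcal/mol at B3LYP-D3(BJ)/def2-SVP, 9.3 kcal/mol at B3LYP-D3(BJ)/6-31G(d), 9.1 kcal/mol at PBE0-D3(BJ)/def2-TZVP and 12.3 kcal/mol at ωB97M-V/def2-TZVP. I check each shift against the level of the geometries. In electronic energy in the gas phase, the change from B3LYP-D3(BJ)/def2-SVP to B3LYP-D3(BJ)/6-31G(d)//B3LYP-D3(BJ)/def2-SVP moves the barrier, counted from the reactant at its lowest located minimum, by 0.5 kcal/mol, which counts as about the same. In electronic energy in the gas phase, the change from B3LYP-D3(BJ)/def2-SVP to PBE0-D3(BJ)/def2-TZVP//B3LYP-D3(BJ)/def2-SVP moves the barrier, counted from the reactant at its lowest located minimum, by 0.7 kcal/mol, which counts as about the same.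

I end on the product. The step shows a reaction energy of -33.6 kcal/mol in electronic energy between the minima at the two ends of the path at B3LYP-D3(BJ)/def2-SVP in the gas phase. The calculation also reports a reaction energy of -33.2 kcal/mol in electronic energy between the minima at the two ends of the path at ωB97M-V/def2-TZVP//B3LYP-D3(BJ)/def2-SVP in the gas phase.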